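In the reaction as drawn, `[H]/[N:1]=[N:7]/[N:2](C)[CH2:6]C>>[H]/[N:1]=[N+:7](/[N-:2]C)[CH2:6]C`, an ethyl group and a methyl group sit on N2, one end of a chain of three nitrogen atoms, and a hydrogen sits on N1, the other end. A carbon-nitrogen bond forms and a carbon-nitrogen bond breaks: this step and the other members of its class, steps that start from one molecule, taken from two public data sets and computed anew, share this pattern of bonds. In the steps of one class the same bonds change and the same ones share an atom; the members have at most 9 non-hydrogen atoms. The reactant is a neutral molecule in which N1 and N7 share a double bond and N7, the middle atom of the chain, is singly bonded to N2. Of the atoms that react, N7 carries only its two nitrogen neighbours, and N2 carries three single bonds: to N7, to the methyl carbon and to C6. C6 is the methylene carbon of the ethyl group, bearing two hydrogens and the terminal methyl carbon besides its bond to N2. N2 and N7 are directly bonded, so C6 changes partner between neighbours in the chain. C6-N2 breaks and C6-N7 forms. The product is an isomer of the reactant in which the new C6-N7 bond gives N7 the ethyl group and a formal positive charge, while N2, with the methyl group as its only carbon substituent, bears a formal negative charge. The two barriers are taken from the minimum at the reactant end of the path; one level serves throughout, B3LYP-D3(BJ)/def2-SVP, for geometries and harmonic frequencies too; free energies are for an ideal gas at 1 atm, 298.15 K; in this class one molecule passes through the saddle point. A Gibbs free energy of activation adds to the electronic barrier the changes in zero-point energy, thermal enthalpy and, times minus the temperature, entropy. -2.6 kcal/mol: that is the correction of this step, whose barrier is 74.0 kcal/mol in electronic energy and 71.4 kcal/mol in free energy. The class is counted over 49 steps: their median correction is -1.8 kcal/mol, and four in five of them fall between -3.2 kcal/mol and -1.0 kcal/mol; the step told here lies inside that range. Taking 1.8 kcal/mol off the electronic barrier of each of these steps gave the one in free energy to within 1.4 kcal/mol in at least four cases in five: the margin to keep. 74.0 kcal/mol less 1.8 kcal/mol leaves 72.2 kcal/mol; computed: 71.4 kcal/mol; the gap, 0.8 kcal/mol, lies inside the margin.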